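`C[SiH:4](C)[C:9](C1CC1)=[O:1]`

Start with what you can read off the drawing. C9 is a carbonyl carbon: it holds O1 by a double bond, and it also carries a cyclopropyl ring and the silicon Si4. Si4 bears two methyl groups and one hydrogen. Here is the step as drawn: `C[SiH:4](C)[C:9](C1CC1)=[O:1]>>C[SiH:4](C)[O:1][C:9]C1CC1`.

As drawn, from left to right, this step is a 1,2-shift of silicon from carbon to oxygen in an acylsilane.

What has to change? Si4-O1 forms, Si4-C9 breaks and C9-O1 drops to a single bond, which leaves C9 with two bonds.

What would you expect from the structures alone? The forecaster reasoned that a silicon-oxygen bond should be stronger than the silicon-carbon bond it replaces. It expected the lost carbonyl pi bond and the divalent carbon to offset that gain, so the step should be uphill overall. The forecaster pictured silicon bridging C9 and O1 at the saddle point. It expected silicon to tolerate that bridging, but it judged that the electronic reorganisation would still cost activation.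

So how high is the climb? The level is ωB97M-V/def2-TZVP//B3LYP-D3(BJ)/def2-SVP in the gas phase and the energies are given in electronic energy, unless something else is named; a barrier is counted from the reactant at its lowest located minimum. The calculation gives a barrier of 28.4 kcal/mol in electronic energy above the reactant at its lowest located minimum at ωB97M-V/def2-TZVP//B3LYP-D3(BJ)/def2-SVP in the gas phase. As for that climb, the blind forecast of 29.0 kcal/mol for the barrier in electronic energy above the reactant at its lowest located minimum at ωB97M-V/def2-TZVP//B3LYP-D3(BJ)/def2-SVP in the gas phase lies 0.6 kcal/mol over the calculated value and counts as a hit.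

Now let us change the kind of energy. Zero-point energy is the vibrational energy that a molecule keeps even at absolute zero. Include it and you have a barrier of 27.3 kcal/mol in electronic energy with zero-point energy above the reactant at its lowest located minimum at ωB97M-V/def2-TZVP//B3LYP-D3(BJ)/def2-SVP in the gas phase. Enthalpy brings a barrier of 27.0 kcal/mol in enthalpy above the reactant at its lowest located minimum at ωB97M-V/def2-TZVP//B3LYP-D3(BJ)/def2-SVP in the gas phase. Free energy brings a barrier of 28.6 kcal/mol in free energy (harmonic, 1 atm) above the reactant at its lowest located minimum at ωB97M-V/def2-TZVP//B3LYP-D3(BJ)/def2-SVP in the gas phase. What about the low modes? Their treatment after Grimme gives a barrier of 28.0 kcal/mol in free energy (low modes after Grimme, 1 atm) above the reactant at its lowest located minimum at ωB97M-V/def2-TZVP//B3LYP-D3(BJ)/def2-SVP in the gas phase. And the standard state? The harmonic treatment has a barrier of 28.6 kcal/mol in free energy (harmonic, 1 M) above the reactant at its lowest located minimum at ωB97M-V/def2-TZVP//B3LYP-D3(BJ)/def2-SVP in the gas phase, and the Grimme treatment has a barrier of 28.0 kcal/mol in free energy (low modes after Grimme, 1 M) above the reactant at its lowest located minimum at ωB97M-V/def2-TZVP//B3LYP-D3(BJ)/def2-SVP in the gas phase.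

What happens if you keep the geometries and change the method? With the saddle point and the minima on both sides kept as optimised at B3LYP-D3(BJ)/def2-SVP, the barrier in electronic energy above the reactant at its lowest located minimum in the gas phase comes to 35.5 kcal/mol at B3LYP-D3(BJ)/def2-SVP, 30.9 kcal/mol at M06-2X/6-31G(d), 28.5 kcal/mol at M06-2X/def2-TZVP, 35.0 kcal/mol at PBE0-D3(BJ)/def2-SVP and 28.4 kcal/mol at ωB97M-V/def2-TZVP. Now take the other levels one at a time. Set against B3LYP-D3(BJ)/def2-SVP, M06-2X/6-31G(d)//B3LYP-D3(BJ)/def2-SVP lowers the barrier, counted from the reactant at its lowest located minimum, by 4.6 kcal/mol, both in electronic energy in the gas phase. Next, set against B3LYP-D3(BJ)/def2-SVP, M06-2X/def2-TZVP//B3LYP-D3(BJ)/def2-SVP lowers the barrier, counted from the reactant at its lowest located minimum, by 7.0 kcal/mol, both in electronic energy in the gas phase. Finally, set against B3LYP-D3(BJ)/def2-SVP, PBE0-D3(BJ)/def2-SVP//B3LYP-D3(BJ)/def2-SVP moves the barrier, counted from the reactant at its lowest located minimum, by 0.5 kcal/mol, which counts as about the same, both in electronic energy in the gas phase.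

Where does the step lead? The path has a reaction energy in electronic energy between the minima at the two ends of the path at ωB97M-V/def2-TZVP//B3LYP-D3(BJ)/def2-SVP in the gas phase that comes to 22.1 kcal/mol. You also find a reaction energy in electronic energy between the minima at the two ends of the path at B3LYP-D3(BJ)/def2-SVP in the gas phase that comes to 28.4 kcal/mol. The calculation adds a reaction energy in electronic energy between the separate, relaxed molecules of the two sides at ωB97M-V/def2-TZVP//B3LYP-D3(BJ)/def2-SVP in the gas phase that comes to 22.6 kcal/mol. The blind forecast of 13.0 kcal/mol for the reaction energy in electronic energy between the separate, relaxed molecules of the two sides at ωB97M-V/def2-TZVP//B3LYP-D3(BJ)/def2-SVP in the gas phase lies 9.6 kcal/mol under the calculated value.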